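The forecaster thought first of the groups on the two reactants and of how weakly such a pair should interact. The reaction under discussion is `O=c1o[cH:6][cH:2][cH:7][c:3]1C(F)(F)F.O=[N+]([O-])c1ccc([C:1]#[CH:4])cc1>>O=C1O[C@H:6]2[CH:2]=[CH:7][C@:3]1(C(F)(F)F)[C:1](c1ccc([N+](=O)[O-])cc1)=[CH:4]2`. As drawn, from left to right, this step is a Diels-Alder reaction of a 2-pyrone with an alkyne. Partner A is `O=c1o[cH:6][cH:2][cH:7][c:3]1C(F)(F)F`, which bears C2, C3, C6 and C7, and partner B is `[CH:4]#[C:1]c1ccc([N+](=O)[O-])cc1`, which bears C1 and C4. Two bonds form, C3-C1 and C6-C4. C3 carries the trifluoromethyl group and C1 carries the nitrophenyl ring. C6 stands next to the ring oxygen, and C4 is the terminal alkyne carbon. In the product the ester group bridges C3 and C6, C7-C2 rises to a double bond, C2-C6 and C3-C7 drop to single bonds, and C1-C4 drops from a triple to a double bond.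

The forecaster reasoned that the trifluoromethyl group and the ring carbonyl withdraw on one partner and that the nitrophenyl group withdraws on the other. Neither partner should then be a good donor, and orbital overlap should be weak. To the forecaster, an alkyne should also react more reluctantly than an alkene. The forecaster concluded that the barrier should be high.

The forecaster judged the two forming bonds to be unequal. C6 was mistakenly thought to be the most nucleophilic end of the diene, though in this pyrone it is the electrophilic end. C4 was thought to accept nucleophiles because charge could spread through C1 onto the nitrophenyl ring. On the forecaster's premises, C6-C4 should be the more advanced bond, with a short distance at the transition state. C3-C1 should stay clearly longer, since it would join the carbon bearing the trifluoromethyl group to the carbon bearing the aryl ring and since its electronic drive should be weaker. The forecaster pictured a transition state placed roughly midway along the path.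

The calculation locates a saddle point with a single imaginary frequency of 457i cm-1, and the path has a single stage. For the energies, the level is ωB97M-V/def2-TZVP//B3LYP-D3(BJ)/def2-SVP in the gas phase and the energies are given in free energy (harmonic, 1 M), unless something else is named; a barrier is counted from the complex of the two partners. On the frontier orbitals of the separate partners, the gap from the HOMO of partner B to the LUMO of partner A at B3LYP-D3(BJ)/def2-SVP, 4.8 eV, is larger than the gap from the HOMO of partner A to the LUMO of partner B at B3LYP-D3(BJ)/def2-SVP, 4.4 eV.

The energy of the saddle point can be divided into the cost of distorting each partner and the interaction between them. The electronic distortion energy of partner A at B3LYP-D3(BJ)/def2-SVP in the gas phase, 21.0 kcal/mol, is larger than that of partner B, 11.9 kcal/mol. Beside these stands an electronic interaction energy of -17.6 kcal/mol between the two distorted partners at the transition state at B3LYP-D3(BJ)/def2-SVP in the gas phase. The step as a whole carries a reaction energy in free energy (harmonic, 1 M) between the minima at the two ends of the path at ωB97M-V/def2-TZVP//B3LYP-D3(BJ)/def2-SVP in the gas phase that comes to -23.6 kcal/mol.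

How high is the climb from the complex? The barrier in free energy (harmonic, 1 M) above the complex of the two partners in the gas phase, always with the saddle point and the minima on both sides as optimised at B3LYP-D3(BJ)/def2-SVP, comes to 25.6 kcal/mol at B3LYP-D3(BJ)/def2-SVP, 24.3 kcal/mol at B3LYP-D3(BJ)/6-31G(d), 27.5 kcal/mol at B3LYP-D3(BJ)/def2-TZVP, 29.9 kcal/mol at M06-2X/6-311+G(d,p) and 31.6 kcal/mol at ωB97M-V/def2-TZVP. The blind forecast of 31.0 kcal/mol for the barrier in free energy (harmonic, 1 M) above the complex of the two partners at ωB97M-V/def2-TZVP//B3LYP-D3(BJ)/def2-SVP in the gas phase lies 0.6 kcal/mol under the calculated value and counts as a hit.

The geometry of the saddle point comes next, bond by bond. The optimised structure has C3-C1 measuring 2.85 Å at the transition state. The forecast of 2.45 Å for C3-C1 is 0.40 Å shorter than the calculated value. The second forming bond appears as C6-C4 measuring 1.89 Å. The forecast of 2.10 Å for C6-C4 is 0.21 Å longer than the calculated value. For comparison, the finished product end of the path has C3-C1 measuring 1.55 Å at the product end of the path and C6-C4 measuring 1.52 Å.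

What remains is the position of the saddle point along the path. For this question, by bond order is meant the Wiberg bond order in the IAO basis, by charge the IAO charge, at B3LYP-D3(BJ)/def2-SVP. The two forming bonds stand at a bond order of 0.15 for C3-C1 at the transition state and a bond order of 0.52 for C6-C4. Within the reacting ring, the same structure shows a bond order of 1.44 for C7-C2 and a bond order of 1.26 for C2-C6. Set against the two ends of the path, C3-C1 has made 15% of its change in bond order, and C6-C4 has made 52% of its change in bond order. The two forming bonds have made 34% of their change in bond order on average. The blind forecast that the transition state would be central does not hold: the saddle point is early.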